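Student: When these two molecules meet, how do I work out what happens from the drawing alone?

Tutor: How far have the new bonds come at the top of the path, and what does it cost to get there? Start with the step as drawn: `COC(=O)[C:6](S(C)(=O)=O)=[N+:5]=[N-:2].[CH:1]#[CH:3]>>COC(=O)[C@:6]1(S(C)(=O)=O)[N:5]=[N:2][CH:3]=[CH:1]1`. The step drawn here, read from left to right, is a 1,3-dipolar cycloaddition of a diazo compound to an alkyne. Partner A is `COC(=O)[C:6](=[N+:5]=[N-:2])S(C)(=O)=O`, which bears N2, N5 and C6, and partner B is `[CH:1]#[CH:3]`, which bears C1 and C3.

Now read the structures atom by atom. C6 carries the methyl ester group and the methylsulfonyl group, and it is doubly bonded to N5, which is bonded in turn to the terminal N2. On the other side, C1 and C3 are joined by a triple bond, and each bears one hydrogen. Look at the product: C6 is joined to C1, N2 is joined to C3, and N5 links C6 and N2, so a ring of five atoms closes. Two bonds form, C6-C1 and N2-C3. C6-N5 drops to a single bond. C1-C3 is a double bond in the product. N5-N2 is drawn double on both sides. Both groups stay on C6 in the product.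

How long are the two forming bonds at the transition state, and how much bond is there in each? The optimised structure has C6-C1 at 2.20 Å and N2-C3 at 2.23 Å at the transition state. For scale, the path ends with a C6-C1 distance of 1.48 Å at the product end of the path and an N2-C3 distance of 1.43 Å.

What about the bond orders? The bond orders are of Wiberg's kind, in the IAO basis and the charges are IAO charges, at B3LYP-D3(BJ)/def2-SVP. The bond order of C6-C1 at the transition state, 0.33, and that of N2-C3, 0.31, are about the same. C6-C1 has covered 31% of the way to its product bond order at the transition state, and N2-C3 has covered 27% of the way to its product bond order. The two forming bonds have made 29% of their change in bond order on average. The bonds present in the reactants include C6-N5 with a bond order of 1.24, C1-C3 with a bond order of 2.59 and N5-N2 with a bond order of 2.30.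

Where does this point lie between reactants and product? This is an early transition state, and the path has a single stage.

Which partner gives electrons? Partner A has given up 0.04 e of charge at the transition state, and partner B has taken up 0.04 e of charge at the transition state.

Now the height of the path. Unless something else is named, an energy here is an electronic energy at ωB97M-V/def2-TZVP on geometries from B3LYP-D3(BJ)/def2-SVP in the gas phase and a barrier is counted from the separated molecules. The calculation gives a 21.1 kcal/mol barrier above the separated molecules, in electronic energy at ωB97M-V/def2-TZVP//B3LYP-D3(BJ)/def2-SVP in the gas phase.

What does it take to bend each partner into its shape at the transition state? The electronic distortion energy of partner B at B3LYP-D3(BJ)/def2-SVP in the gas phase, 8.7 kcal/mol, is smaller than that of partner A, 22.3 kcal/mol. Opposite these costs stands an electronic interaction energy of -15.6 kcal/mol between the two distorted partners at the transition state at B3LYP-D3(BJ)/def2-SVP in the gas phase.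

Where does the step end? For the whole step there is a reaction energy that comes to -48.0 kcal/mol between the separate, relaxed molecules of the two sides, in electronic energy at ωB97M-V/def2-TZVP//B3LYP-D3(BJ)/def2-SVP in the gas phase.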